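`C[C:9]#[N+:6][CH2-:3].C/[CH:5]=[CH:4]/C=O`

Methyl groups stand on C9 and C5 and an aldehyde group stands on C4 in `C[C:9]#[N+:6][CH2-:3].C/[CH:5]=[CH:4]/C=O>>C[C:9]1=[N:6][CH2:3][C@@H:4](C=O)[C@@H:5]1C`. The step drawn here, read from left to right, is a 1,3-dipolar cycloaddition of a nitrile ylide to an alkene. In the nitrile ylide, a carbon-nitrogen triple bond joins C9 to N6, N6 bears the formal positive charge, and C3 is a methylene end with the formal negative charge. Its partner is an unsaturated aldehyde whose carbon-carbon double bond, C5-C4, is drawn trans. The product side holds a single molecule, a five-membered cyclic imine with the ring atoms C9, N6, C3, C4 and C5 and no formal charges. Two bonds are new: C9-C5 forms between the nitrile carbon and the methyl-bearing alkene carbon, and C3-C4 forms between the methylene end and the carbon bearing the aldehyde group. C5-C4 drops to a single bond, and the carbon-nitrogen triple bond becomes the double bond of the imine. C4 and C5 are stereocentres in the product, each with one hydrogen. The comparison is of electronic energies in the gas phase; both levels are run on one set of geometries, from B3LYP-D3(BJ)/def2-SVP; a reaction energy is the difference between the separate, relaxed molecules of the two sides. From B3LYP-D3(BJ)/def2-SVP to B3LYP-D3(BJ)/def2-TZVP this step's reaction energy goes from -66.7 kcal/mol to -61.5 kcal/mol, a shift of +5.2 kcal/mol. Over 262 counted steps of this class, the median shift is +4.9 kcal/mol, with eight of ten between +4.1 kcal/mol and +5.8 kcal/mol; this step is among those counted and lies inside that span. Given a further step of the class, the reaction energy at B3LYP-D3(BJ)/def2-TZVP is estimated as the one at B3LYP-D3(BJ)/def2-SVP plus 4.9 kcal/mol, give or take 0.9 kcal/mol, as far as that span reaches from the median; such a margin covers the move from one level to the other and says nothing of the error left at the second. Applied to this step, the rule turns -66.7 kcal/mol into -61.8 kcal/mol (plus 4.9 kcal/mol), against -61.5 kcal/mol at B3LYP-D3(BJ)/def2-TZVP; the two values lie 0.3 kcal/mol apart, inside the margin. This step's reaction energy is better taken from ωB97M-V/def2-TZVP, which on the same geometries gives -73.9 kcal/mol.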